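Note to self on this step. On seeing `CN(C)C(=O)[N-:1]/[N+:9](C)=[N:7]/C.Br[C:2]#[CH:5]>>CN(C)C(=O)[N:1]1[N:9](C)[N:7](C)[C:2](Br)=[CH:5]1`, the forecaster thought of a three-nitrogen chain closing onto a triple bond. The step drawn here, read from left to right, is a 1,3-dipolar cycloaddition of an azimine to an alkyne. Partner A is `C/[N:7]=[N+:9](\C)[N-:1]C(=O)N(C)C`, which bears N1, N7 and N9, and partner B is `[CH:5]#[C:2]Br`, which bears C2 and C5.

Reading the drawing: N1 carries the formal negative charge and the carbonyl of the dimethylcarbamoyl group. N9 stands in the middle of the chain with the formal positive charge and a methyl group, and N7 at the far end has a methyl group of its own. C2 bears the bromine and C5 bears the hydrogen. The product is a five-membered ring of N1, N9, N7, C2 and C5, so N7-C2 and N1-C5 form as new bonds. N7-N9 drops to a single bond, and C2-C5 is drawn triple on the left and double on the right.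

The forecaster reasoned that partner A should be a high-energy dipole. It reasoned that partner B should be a small, activated dipolarophile. The pair should then react readily. It argued that the triple bond would have to bend and that the three nitrogens would lose delocalization. It judged that these two sides would fix the barrier above the complex of the two partners.

For the geometry, the forecaster reasoned that N1 would act as the nucleophilic end, with its formal negative charge damped modestly by the carbonyl. It thought that N7 would be the softer, less nucleophilic end, a good match for the bromine-bearing C2. It expected N1-C5 to be the shorter forming bond at the transition state and N7-C2 the longer one. The forecaster reasoned that a strongly exothermic step should have an early transition state, with both forming bonds still long.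

Time to leave the expectations and look at the optimised structure. The path has a single stage, with a single imaginary frequency of 352i cm-1.

At the bromine-bearing carbon the optimised structure has an N7-C2 distance of 2.21 Å at the transition state; the forecast of 2.40 Å for N7-C2 came out 0.19 Å too long. At the other carbon the calculation has an N1-C5 distance of 2.12 Å; the forecast of 2.20 Å for N1-C5 came out 0.08 Å too long, which counts as a hit. Side by side, N7-C2 at the transition state, 2.21 Å, is longer than N1-C5, 2.12 Å. For scale, the finished ring has an N7-C2 distance of 1.41 Å at the product end of the path and an N1-C5 distance of 1.42 Å. N7-C2 makes up 56% of the stretching of the two forming bonds in the imaginary mode, and N1-C5 makes up 44% of the stretching of the two forming bonds in the imaginary mode.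

How far have the bonds come at the saddle point? Bond orders are Wiberg bond orders in the IAO basis and charges are IAO charges, at B3LYP-D3(BJ)/def2-SVP. The two new bonds stand at an N7-C2 bond order of 0.31 at the transition state and an N1-C5 bond order of 0.33. The bonds of the old framework stand at an N7-N9 bond order of 1.38, an N9-N1 bond order of 1.24 and a C2-C5 bond order of 2.46. In terms of progress, N7-C2 stands at 28% of its change in bond order, and N1-C5 stands at 32% of its change in bond order. On average the two forming bonds stand at 30% of their change in bond order. The blind forecast that the transition state would be early holds: the saddle point is early.

Between the two molecules, partner A has given up 0.09 e of charge at the transition state, and partner B has taken up 0.09 e of charge at the transition state. The orbitals of the isolated molecules come next, with the HOMO of partner A at -6.0 eV at B3LYP-D3(BJ)/def2-SVP and the LUMO of partner A at -1.7 eV at B3LYP-D3(BJ)/def2-SVP. Beside them stand the HOMO of partner B at -7.4 eV at B3LYP-D3(BJ)/def2-SVP and the LUMO of partner B at 0.0 eV at B3LYP-D3(BJ)/def2-SVP. Pairing these up, the gap from the HOMO of partner A to the LUMO of partner B at B3LYP-D3(BJ)/def2-SVP, 6.0 eV, is larger than the gap from the HOMO of partner B to the LUMO of partner A at B3LYP-D3(BJ)/def2-SVP, 5.7 eV.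

Now the energies. What follows is electronic energy at ωB97M-V/def2-TZVP on geometries from B3LYP-D3(BJ)/def2-SVP in the gas phase wherever nothing else is named, with each barrier counted from the complex of the two partners. Across the whole step the calculation has a reaction energy of -50.0 kcal/mol in electronic energy between the minima at the two ends of the path at ωB97M-V/def2-TZVP//B3LYP-D3(BJ)/def2-SVP in the gas phase.

Then the cost of getting to the saddle point. On bending the two molecules into shape, the electronic distortion energy of partner B at B3LYP-D3(BJ)/def2-SVP in the gas phase, 12.9 kcal/mol, is larger than that of partner A, 8.1 kcal/mol. Against that bill stands an electronic interaction energy of -12.8 kcal/mol between the two distorted partners at the transition state at B3LYP-D3(BJ)/def2-SVP in the gas phase. The 8.1 kcal/mol of electronic energy to distort partner A, the 12.9 kcal/mol of electronic energy to distort partner B and the electronic interaction energy of -12.8 kcal/mol between them add up to the barrier of 8.2 kcal/mol in electronic energy above the separated molecules at B3LYP-D3(BJ)/def2-SVP in the gas phase.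

The climb itself comes out in the calculation as a barrier of 18.1 kcal/mol in electronic energy above the complex of the two partners at ωB97M-V/def2-TZVP//B3LYP-D3(BJ)/def2-SVP in the gas phase. The blind forecast of 17.0 kcal/mol for the barrier in electronic energy above the complex of the two partners at ωB97M-V/def2-TZVP//B3LYP-D3(BJ)/def2-SVP in the gas phase came out 1.1 kcal/mol too low, which counts as a hit.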